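I start from the drawing: `C[S:5][O:4][C:9](C)(C)[C:3]#[C:8]c1c(F)c(F)c(F)c(F)c1F>>C[S@@:5](=[O:4])[C:8](c1c(F)c(F)c(F)c(F)c1F)=[C:3]=[C:9](C)C`. C9 carries two methyl groups and is bonded to O4. O4 is bonded to S5, and S5 carries one methyl group. The triple bond C8-C3 stands next to C9, and C8 carries the pentafluorophenyl ring.

The step drawn here, read from left to right, is a [2,3]-sigmatropic rearrangement of a propargylic sulfenate to an allenyl sulfoxide.

Now I read off what must change. C8-S5 forms. C9-O4 breaks. C3-C9 gains double-bond character, and O4-S5 gains double-bond character. C8-C3 is drawn triple on the left and double on the right. At the transition state the reacting atoms form a ring of five atoms.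

So I have my questions. How high is the saddle point above the reactant? How does that height move when I change the kind of energy? What does it become at other levels on the same geometries? Where does the step end?

I fix my convention before any number: the level is ωB97M-V/def2-TZVP//B3LYP-D3(BJ)/def2-SVP in the gas phase, the energies are given in electronic energy and a barrier is counted from the minimum at the reactant end of the path, unless something else is named. I begin with the bare energy, and the calculation gives a barrier that comes to 23.1 kcal/mol in electronic energy above the minimum at the reactant end of the path at ωB97M-V/def2-TZVP//B3LYP-D3(BJ)/def2-SVP in the gas phase.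

I add zero-point energy, and I arrive at a barrier that comes to 21.8 kcal/mol in electronic energy with zero-point energy above the minimum at the reactant end of the path at ωB97M-V/def2-TZVP//B3LYP-D3(BJ)/def2-SVP in the gas phase. I check the same swap on the geometry's side: the barrier, counted from the minimum at the reactant end of the path, falls by 1.3 kcal/mol when electronic energy with zero-point energy takes the place of electronic energy at B3LYP-D3(BJ)/def2-SVP in the gas phase.

Enthalpy is my next stop, with a barrier that comes to 21.6 kcal/mol in enthalpy above the minimum at the reactant end of the path at ωB97M-V/def2-TZVP//B3LYP-D3(BJ)/def2-SVP in the gas phase. The enthalpy of activation is the difference in enthalpy between the saddle point and the reactant minimum, so it holds the zero-point and thermal terms at constant pressure. For this swap too I look at the geometry's side, where the barrier, counted from the minimum at the reactant end of the path, falls by 1.5 kcal/mol when enthalpy takes the place of electronic energy at B3LYP-D3(BJ)/def2-SVP in the gas phase.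

I move on to free energy and find a barrier that comes to 23.0 kcal/mol in free energy (harmonic, 1 atm) above the minimum at the reactant end of the path at ωB97M-V/def2-TZVP//B3LYP-D3(BJ)/def2-SVP in the gas phase. Then I treat the low modes differently, and I have a barrier that comes to 22.3 kcal/mol in free energy (low modes after Grimme, 1 atm) above the minimum at the reactant end of the path at ωB97M-V/def2-TZVP//B3LYP-D3(BJ)/def2-SVP in the gas phase. I change the standard state now. The harmonic treatment gives a barrier that comes to 23.0 kcal/mol in free energy (harmonic, 1 M) above the minimum at the reactant end of the path at ωB97M-V/def2-TZVP//B3LYP-D3(BJ)/def2-SVP in the gas phase. The treatment of the low modes gives a barrier that comes to 22.3 kcal/mol in free energy (low modes after Grimme, 1 M) above the minimum at the reactant end of the path at ωB97M-V/def2-TZVP//B3LYP-D3(BJ)/def2-SVP in the gas phase.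

Now I keep the geometries and change the method alone. The barrier in electronic energy above the minimum at the reactant end of the path in the gas phase, always with the saddle point and the minima on both sides as optimised at B3LYP-D3(BJ)/def2-SVP, comes to 19.7 kcal/mol at B3LYP-D3(BJ)/def2-SVP, 24.5 kcal/mol at M06-2X/def2-TZVP, 17.2 kcal/mol at PBE0-D3(BJ)/def2-TZVP, 23.1 kcal/mol at ωB97X-D/def2-TZVP and 23.1 kcal/mol at ωB97M-V/def2-TZVP.

I take the shifts one at a time. In electronic energy in the gas phase, the change from B3LYP-D3(BJ)/def2-SVP to M06-2X/def2-TZVP//B3LYP-D3(BJ)/def2-SVP raises the barrier, counted from the minimum at the reactant end of the path, by 4.8 kcal/mol. Next on my list, in electronic energy in the gas phase, the change from B3LYP-D3(BJ)/def2-SVP to PBE0-D3(BJ)/def2-TZVP//B3LYP-D3(BJ)/def2-SVP lowers the barrier, counted from the minimum at the reactant end of the path, by 2.5 kcal/mol. And for the remaining functional, in electronic energy in the gas phase, the change from B3LYP-D3(BJ)/def2-SVP to ωB97X-D/def2-TZVP//B3LYP-D3(BJ)/def2-SVP raises the barrier, counted from the minimum at the reactant end of the path, by 3.4 kcal/mol.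

That leaves the end of the step.

I find a 0.5 kcal/mol reaction energy in electronic energy between the minima at the two ends of the path at ωB97M-V/def2-TZVP//B3LYP-D3(BJ)/def2-SVP in the gas phase.

I also find a 9.0 kcal/mol reaction energy in electronic energy between the minima at the two ends of the path at B3LYP-D3(BJ)/def2-SVP in the gas phase.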